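`CC(=O)c1ccc([S@:3]([CH2:6][CH:1]=[CH2:7])=[O:9])cc1`

The ring of reacting atoms at the saddle point has five members, S3, O9, C7, C1 and C6, and it belongs to the step `CC(=O)c1ccc([S@:3]([CH2:6][CH:1]=[CH2:7])=[O:9])cc1>>CC(=O)c1ccc([S:3][O:9][CH2:7][CH:1]=[CH2:6])cc1`. As drawn, from left to right, this step is a [2,3]-sigmatropic rearrangement of an allylic sulfoxide or selenoxide (the Mislow-Evans type).

The reactant `[CH2:7]=[CH:1][CH2:6][S@:3](=[O:9])c1ccc(C(C)=O)cc1` is an allyl aryl sulfoxide. Its sulfur atom S3 carries three groups: the oxygen atom O9, the methylene carbon C6 of the allyl chain, and a carbon atom of a benzene ring. S3 is drawn as a stereocentre with one defined configuration. The allyl chain runs from C6 through the methine carbon C1 to the terminal methylene carbon C7, and its drawn double bond joins C1 and C7. The product `[CH2:6]=[CH:1][CH2:7][O:9][S:3]c1ccc(C(C)=O)cc1` is an allyl sulfenate ester and an isomer of the reactant. In this product S3 carries two groups, O9 and the same ring carbon, and the drawn structure has no stereocentre at S3. O9 links S3 to C7, and the drawn double bond of the chain now joins C1 and C6.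

Five bonds change in this single step. C7-O9 forms, and this new bond attaches the oxygen atom to the terminal carbon of the chain. C6-S3 breaks, and C6 becomes the terminal methylene carbon of the product. C1-C6 rises to a double bond, while C7-C1 drops to a single bond. S3-O9 also drops to a single bond, and these two atoms stay bonded on both sides of the reaction. The allyl chain is thus bound through C6 in the reactant and through C7 in the product.

The reacting carbon atoms bear hydrogen alone beyond their bonds within the ring of reacting atoms: two hydrogens on C6, one on C1 and two on C7. The one substituent next to the reacting atoms is the aryl group on S3. This benzene ring carries an acetyl group para to S3, and the ring and the acetyl group appear unchanged in both structures.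

How far a bond has come means the share that it has made of its change in Wiberg bond order between the path's two ends; energies are electronic, at B3LYP-D3(BJ)/def2-SVP, in the gas phase, counted from the minimum at the reactant end of the path. The barrier comes to 11.0 kcal/mol, the reaction energy to -10.6 kcal/mol. The saddle point has C7-O9 at 2.13 Å (bond order 0.33) and C6-S3 at 2.48 Å (bond order 0.33). The 97 steps of its class, computed alike, have a median of 45% for how far the two forming and breaking bonds have come at the saddle point, and eight of ten lie between 39% and 49%; here it is 46% on the mean: this step lies inside that span. Of these steps the half with a reaction energy of -10.3 kcal/mol or under has its saddle points at a median of 43%, the other half at 47%: in this class the bonds have come less far at the saddle points of the more downhill steps; this step is of the more downhill half. From class to class: of the 159 classes computed alike, the third whose median reaction energies are the most downhill (-108.0 kcal/mol to -34.6 kcal/mol) has its classes' saddle points at a median of 26%, the middle third 39%, the third at the uphill end (-9.5 kcal/mol to +38.3 kcal/mol) 51%; this step's class, at -10.3 kcal/mol, is of the middle third; for related steps textbooks know this direction, the more downhill the earlier the saddle point, as the Hammond postulate. Within 6 points of the median of this step's class: there lie eight of ten or more of its steps, and so much a next step of the class has to allow for; less far the more downhill that next step is. A basis as small as def2-SVP describes oxidised sulfur poorly. On the same geometries the more reliable ωB97M-V/def2-TZVP gives this step a barrier of 23.4 kcal/mol and a reaction energy of -0.4 kcal/mol. At ωB97M-V/def2-TZVP the median reaction energy for this step's class would be about -1 kcal/mol in place of -10.3 kcal/mol. By experiment, the equilibrium between an allylic sulfoxide and its sulfenate usually lies on the side of the sulfoxide.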